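The question is how the ring in `CO[C:4]1=[CH:8][C:2](=O)[C@@H:3]1OC(F)(F)F>>CO/[C:4]([CH:8]=[C:2]=O)=[CH:3]/OC(F)(F)F` opens, how high the barrier is, and where along the path the transition state lies.

In the reactant, C4 carries the methoxy group and stands in a double bond to C8, which bears one hydrogen. C8 is joined to the carbonyl carbon C2. C3 carries one hydrogen and the trifluoromethoxy group, and it is joined to both C2 and C4. The reactant is a four-membered ring, with the carbonyl oxygen outside it. In the product that ring is gone: the former ring atoms form an open chain in the order C3, C4, C8, C2, and the carbonyl oxygen stays on C2 at the end of the chain. The methoxy group stands on C4 in both structures, and the trifluoromethoxy group stays on C3 in both. C3 starts with four single bonds and ends in a double bond to C4, with its hydrogen and its oxygen group kept. Reading the two structures, C2-C3 breaks. C2-C8 rises to a double bond, C4-C3 rises to a double bond, and C8-C4 drops to a single bond. No new bond forms between atoms that are apart in the reactant.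

As drawn, from left to right, this step is an electrocyclic ring opening of a cyclobutenone to a vinylketene.

From the structures alone, the forecaster expected the two oxygen groups to ease the opening. The forecaster reasoned that the methoxy group on C4 would stabilize the partly delocalized transition state by conjugation. That should lower the barrier relative to a bare cyclobutenone. The trifluoromethoxy group on C3 was mistakenly taken to swing outward as the ring opens (the drawn product has it turned inward, cis to C8), and that supposed outward rotation was expected to ease the opening modestly. The forecaster concluded that the two effects would trim the barrier below what an unsubstituted ring would need. The forecaster judged that the step would be roughly thermoneutral, so the transition state should sit about midway between reactant and product. The forecaster assumed that the bond breaking and the twist of the ring ends would be coupled in a single motion, so the path should run in one stage through its single transition state.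

Now the path itself, from the reactant end onward. Unless something else is named, an energy here is an electronic energy at B3LYP-D3(BJ)/def2-SVP in the gas phase, and a barrier is counted from the minimum at the reactant end of the path. By bond order is meant the Wiberg bond order in the IAO basis, by charge the IAO charge. The bond to watch on the climb is C2-C3, the one that breaks. At 27% of the stretch of the path in which the bonds change the electronic energy at B3LYP-D3(BJ)/def2-SVP in the gas phase is 21.8 kcal/mol above the minimum at the reactant end of the path, with C2-C3 at 1.88 Å (bond order 0.67).

How high does the path go? The climb comes out as a barrier in electronic energy above the minimum at the reactant end of the path at B3LYP-D3(BJ)/def2-SVP in the gas phase that comes to 29.5 kcal/mol. Beside that value stands a barrier in electronic energy above the minimum at the reactant end of the path at ωB97M-V/def2-TZVP//B3LYP-D3(BJ)/def2-SVP in the gas phase that comes to 32.6 kcal/mol. On the height of the climb, the blind forecast of 26.0 kcal/mol for the barrier in electronic energy above the minimum at the reactant end of the path at B3LYP-D3(BJ)/def2-SVP in the gas phase was 3.5 kcal/mol too low.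

Where does the transition state lie? The transition state lies at 59% of the stretch of the path in which the bonds change. At that saddle point the atoms to inspect are again C2 and C3. At 59% of the stretch of the path in which the bonds change the electronic energy at B3LYP-D3(BJ)/def2-SVP in the gas phase is 29.5 kcal/mol above the minimum at the reactant end of the path, with C2-C3 at 2.19 Å (bond order 0.35). For the breaking bond on its own, C2-C3 is half changed at 48% of the stretch of the path in which the bonds change. As to the place of the saddle point, the blind forecast that the transition state would be central does not hold: judged by how far the bond changes have come, the transition state is late.

Next comes the shape of the whole stretch. The forecast that the path would run in one stage holds: along the path the bonds change in one stage.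

Beyond the saddle point the pair C2 and C3 deserves one more look. At 97% of the stretch of the path in which the bonds change the electronic energy at B3LYP-D3(BJ)/def2-SVP in the gas phase is 23.0 kcal/mol above the minimum at the reactant end of the path, with C2-C3 at 2.55 Å (bond order 0.10). The point at 97% of that stretch is not the path's end: its energy stands 18.9 kcal/mol above the minimum at the product end of the path. The calculation gives a reaction energy in electronic energy between the minima at the two ends of the path at B3LYP-D3(BJ)/def2-SVP in the gas phase that comes to 4.1 kcal/mol. At this level the reaction is more uphill than the roughly thermoneutral step that was forecast.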